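`Fc1cc(F)cc([C@:5]23O[C@H:6]([CH:1]=[CH:9]2)[C:2](C(F)(F)F)=[C:8]3C(F)(F)F)c1>>Fc1cc(F)cc(-[c:5]2o[cH:6][c:2](C(F)(F)F)[c:8]2C(F)(F)F)c1.[CH:9]#[CH:1]`

`FC(F)[C@@:5]12O[C@@H:6]([CH:1]=[CH:9]1)[C:2](C(F)(F)F)=[C:8]2C(F)(F)F>>FC(F)[c:5]1o[cH:6][c:2](C(F)(F)F)[c:8]1C(F)(F)F.[CH:9]#[CH:1]`

Taken from left to right as drawn, the one reaction is a retro-Diels-Alder loss of an alkyne from a 7-oxanorbornadiene to a furan and so is the other.

The single change between the two structures is the group on C5: in the 3,5-difluorophenyl member it is a benzene ring with two fluorine substituents, bonded to C5 through a ring carbon, and in the difluoromethyl member it is one carbon bearing two fluorines and a hydrogen. The left-hand side of each reaction is one bridged bicyclic molecule: a six-membered carbon ring C5, C9, C1, C6, C2, C8, with an oxygen bridging C5 and C6, a trifluoromethyl group on C2 and another on C8, and a hydrogen on C6. The right-hand side is two molecules: a furan, whose five-membered ring holds the oxygen, C5, C8, C2 and C6, and ethyne, made up of C9 and C1 with their hydrogens. In both members C5-C9 and C6-C1 break, and no new connection between two atoms appears. The changed bonds of the right-hand side lie between atoms that were joined on the left-hand side. C5-C8 and C2-C6 gain double-bond character, C8-C2 drops to a single bond, and C1-C9, drawn double on the left-hand side, is the triple bond of ethyne. The varied group stands on C5 on both sides, and so on an atom whose bonds change: C5 is one end of C5-C9 and one end of C5-C8. On the right-hand side C5 is the furan ring carbon between the oxygen and C8.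

Right-hand side less left-hand side, taken between the separate, relaxed molecules of the two sides: that is either member's reaction energy; what is compared throughout is the reaction energy at B3LYP-D3(BJ)/def2-SVP in the gas phase; the structures of reactants and products were optimised once, at B3LYP-D3(BJ)/def2-SVP, and their harmonic frequencies come from that level too; a difference of 1.0 kcal/mol or less is too close to call; above that, the lower reaction energy is the more negative or less positive one; in the free energies the temperature is 298.15 K and each molecule is an ideal gas at 1 atm; two product molecules have more free motion than the one reactant had, and only the free energy counts that gain of entropy.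

The 3,5-difluorophenyl member has a reaction energy of 12.5 kcal/mol in electronic energy, the difluoromethyl member one of 18.1 kcal/mol: a difference of 5.6 kcal/mol, and the 3,5-difluorophenyl member lies lower.

In free energy the reaction energy of the 3,5-difluorophenyl member is -1.6 kcal/mol and that of the difluoromethyl member 2.8 kcal/mol, so that the 3,5-difluorophenyl member lies 4.4 kcal/mol lower.

Subtracting the 3,5-difluorophenyl member's reaction energy from the difluoromethyl member's gives the energy of a formal exchange: the difluoromethyl member's reaction forwards, the 3,5-difluorophenyl member's backwards.

The step from electronic energy to free energy changes the reaction energy of the 3,5-difluorophenyl member by -14.1 kcal/mol and that of the difluoromethyl member by -15.3 kcal/mol; that takes the difference from +5.6 kcal/mol to +4.4 kcal/mol: a change of 1.2 kcal/mol.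

Within the class (202 counted pairs from 157 reactions), the median shift of a reaction energy is 15.3 kcal/mol in size, the median change of a difference 0.3 kcal/mol; eight in ten differences change by 1.3 kcal/mol or less; a lower member is named in electronic energy in 108 pairs; in free energy that member stays lower in 94, gives way in none, and the call is too close in 14; that count includes this pair.

Given a further pair from this class, the difference in free energy can be put equal to the one in electronic energy, a rule that is off by 1.3 kcal/mol or less eight times out of ten; the ranking is kept in 94 of 108 ranked pairs; the 0.3 kcal/mol of a difference compares with 15.3 kcal/mol for a reaction energy on its own: at least double; the counts compare one setting with the other and give no verdict on the harmonic treatment.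

This pair: a change of 1.2 kcal/mol in the difference, within the 1.3 kcal/mol that covers eight pairs in ten; and the 3,5-difluorophenyl member keeps the lower reaction energy from electronic energy to free energy.

How often such an estimate holds was counted on some computed cases of the class; for further cases it may hold less often.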